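Start with what the drawing alone can vouch for. The bromo member runs as `Br[C:4]#[N+:2][O-:1].COC[C:5](C(C)(C)C)=[S:3]>>COC[C@@:5]1(C(C)(C)C)[O:1][N:2]=[C:4](Br)[S:3]1`, and the hydrogen member runs as `[CH:4]#[N+:2][O-:1].COC[C:5](C(C)(C)C)=[S:3]>>COC[C@:5]1(C(C)(C)C)[O:1][N:2]=[CH:4][S:3]1`. In both, C5 carries a tert-butyl group and a methoxymethyl group and is double-bonded to S3. C4 carries the one group that differs: a bromine atom in one member, a hydrogen atom in the other. Two bonds form, C4-S3 and O1-C5, while N2-C4 drops from a triple to a double bond and S3-C5 drops to a single bond. The product is a five-membered ring of O1, N2, C4, S3 and C5. The change therefore sits on an atom that gains a bond, and nowhere else in either molecule.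

What does that leave open? Does the group on C4 alter the barrier, and by how much? Does it touch only C4-S3, the new bond on its own atom, or O1-C5 as well? Does it alter where the step ends?

No energy means anything until its terms are fixed: energies are given in electronic energy at ωB97M-V/def2-TZVP//B3LYP-D3(BJ)/def2-SVP in the gas phase and a barrier is counted from the separated molecules, unless something else is named. For the step as drawn, from the hydrogen member to the bromo member the barrier in electronic energy above the separated molecules at ωB97M-V/def2-TZVP//B3LYP-D3(BJ)/def2-SVP in the gas phase goes down by 3.0 kcal/mol, from 3.6 kcal/mol to 0.6 kcal/mol.

A barrier is one number, and it does not describe a structure, so the saddle points have to be examined. Here the bond orders are of Wiberg's kind, in the IAO basis and the charges are IAO charges, at B3LYP-D3(BJ)/def2-SVP. Where on the path does each member stand? In the calculation, the transition state is early in both members. How far has C4-S3 come in each member, how far has O1-C5 come, and what charge sits on C4, O1, S3 and C5? The two members are about the same in the share of its change in bond order that C4-S3 has made, the share of its change in bond order that O1-C5 has made, the charge on C4, the charge on O1, the charge on S3 and the charge on C5, all at the transition state.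

That leaves the far end of the step, once the ring has closed. Here the reaction energy in electronic energy between the separate, relaxed molecules of the two sides at ωB97M-V/def2-TZVP//B3LYP-D3(BJ)/def2-SVP in the gas phase for the bromo member, -56.0 kcal/mol, is lower than that for the hydrogen member, -49.0 kcal/mol.

One check remains: how much of the barrier comparison hangs on the method? At the level of the geometries, the barrier in electronic energy above the separated molecules at B3LYP-D3(BJ)/def2-SVP in the gas phase for the bromo member, -3.9 kcal/mol, is lower than that for the hydrogen member, -0.7 kcal/mol.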